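The question is how high the barrier of the step `O=c1[nH]c(c(/[CH:5]=[CH:2]/C(=O)N[C@H](CSC(C)C)CO)c(C)[nH]1)=O.C1[CH:4]=[CH:8][CH:9]=[CH:1]1>>Cc1[nH]c([nH]c(c1[C@H:5]1[C@H:4]2[CH:8]=[CH:9][C@H:1](C2)[C@@H:2]1C(=O)N[C@H](CSC(C)C)CO)=O)=O` is, and how long C5-C4 and C2-C1 are at the transition state.

On seeing the structures, the forecaster thought that the cyclopentadiene would add across C5-C2 in one concerted, thermally allowed step. It expected both new bonds to develop in one transition state, with no intermediate. The forecaster was given the drawings, the changing bonds, the method and what was asked, and no number.

The forecaster reasoned that the amide on C2 would be only a moderate acceptor, because nitrogen donation should weaken its pull. It expected the uracil ring on C5 to offer limited conjugation, since the neighbouring ring methyl and carbonyl groups should hold it partly out of the alkene plane. The forecaster judged the alkene to be less activated than an acrylate or a maleimide. It thought that the second substituent on the alkene would add further hindrance. It also expected an energy cost from the conjugation lost on pyramidalisation. The forecaster reasoned that attraction between the two partners would stabilise the reactant side and add to the barrier.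

For the geometry, the forecaster reasoned that the amide would polarise the alkene, with C5 as the electrophilic end. The uracil ring was thought to push the same way. It expected positive character on C5 and negative charge building toward the amide on C2. The forecaster concluded that C5-C4 should run ahead of C2-C1. It expected the uracil ring on C5 to oppose this, so that the asynchronicity should stay modest. The forecaster pictured both distances as typical of a normal-demand addition of cyclopentadiene to a mono-activated dienophile.

This is a Diels-Alder reaction.

As drawn, C5-C4 and C2-C1 are the new bonds. C5-C2, C4-C8 and C9-C1 each drop to a single bond, and C8-C9 becomes double.

The zero is the partners' complex, with gas-phase electronic energy. OrbMol v2 (a neural network potential) produced both geometries and energies. The potential was built to copy ωB97M-V/def2-TZVPD. Energies and geometries both include a correction from a small network trained on like steps at the potential's target DFT level.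

The calculation puts this step at a barrier that comes to 22.8 kcal/mol. The blind guess of 21.0 kcal/mol for the barrier lay 1.8 kcal/mol too low. The product side comes in with an energy of reaction of -19.7 kcal/mol between the minima at either end. One conformer and arrangement of the partners was followed, and a lower one is not ruled out.

Now the bonds. GFN2-xTB supplied both the charges and the Wiberg bond orders. The calculated saddle point has C5-C2 with a bond order of 1.41 in the transition state. Around the ring of the cyclopentadiene it has C4-C8 with a bond order of 1.43, C8-C9 with a bond order of 1.42 and C9-C1 with a bond order of 1.45. The two new bonds appear there as C5-C4 with a bond order of 0.34 and C2-C1 with a bond order of 0.32.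

The optimised product has C5-C4 measuring 1.57 Å at the path's end and C2-C1 at 1.57 Å at the end of the path. For the distances at the transition state, the calculation finds a C5-C4 distance of 2.15 Å at the saddle point. The forecast of 2.17 Å for C5-C4 turned out 0.02 Å too long. On the other new bond, the computed structure shows a C2-C1 length of 2.21 Å in the transition state. The forecast of 2.31 Å for C2-C1 turned out 0.10 Å too long. The carbonyl group on the alkene lies away from the diene (exo), and the other approach is not told here.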